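The first look goes to the structures: `Clc1ccccc1[C:2](=[O:6])[CH2:4][SiH3:9]>>Clc1ccccc1[C:2]([O:6][SiH3:9])=[CH2:4]`. As drawn, from left to right, this step is a 1,3-shift of a silyl group from carbon to oxygen. The first thought on seeing them would be that silicon should trade a carbon partner for an oxygen partner, with the carbon-oxygen double bond of the ketone given up for a new carbon-carbon double bond. On the left, Si9 sits on C4, and C4 is joined to the carbonyl carbon C2, which bears O6 and a benzene ring with a chlorine ortho to C2. On the right, Si9 sits on O6, and C4 is a methylene end doubly bonded to C2. Si9-O6 forms and Si9-C4 breaks; C2-O6 drops to a single bond and C4-C2 rises to a double bond.

The forecaster reasoned that the great strength of the silicon-oxygen bond should be the driving force, and that the step should therefore be clearly downhill in free energy. The new alkene was expected to pay back part of the lost carbonyl pi bond through conjugation with the ring. The forecaster pictured a cyclic transition state through Si9, C4, C2 and O6, with silicon trigonal bipyramidal and, mistakenly, with C4 and O6 in the two apical sites, which lie opposite each other and cannot be spanned by so small a ring. Silicon should tolerate five-coordinate arrangements well, so the cost of the small ring should stay bearable. The hydrogens on silicon were expected to leave the approach of O6 open. The ortho chlorine might make O6 a little less nucleophilic, yet it should also help carry charge on C4, and its net effect on the barrier should be small. The forecaster inferred a single figure for the free-energy barrier from these points. A downhill step should not have a late transition state, but the forecaster argued that the migration should force both bonds to be partly made at once, and that the transition state should therefore stand at the centre of the path. The breaking Si9-C4 bond should be stretched beyond its normal length, and the forming Si9-O6 bond should stay somewhat longer than a finished one.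

For the numbers that come next, here the level is ωB97X-D/def2-SVP//B3LYP-D3(BJ)/def2-SVP in the gas phase, energies are told in free energy (low modes after Grimme, 1 atm) and a barrier is measured from the minimum at the reactant end of the path, save where something else is named. The saddle point carries a single imaginary frequency of 478i cm-1, and the path has a single stage. The climb from `O=C(C[SiH3])c1ccccc1Cl` to that saddle point comes to a barrier of 31.7 kcal/mol at ωB97X-D/def2-SVP//B3LYP-D3(BJ)/def2-SVP in the gas phase, in free energy (low modes after Grimme, 1 atm), above the minimum at the reactant end of the path. The blind forecast of 25.0 kcal/mol for the barrier in free energy (low modes after Grimme, 1 atm) above the minimum at the reactant end of the path at ωB97X-D/def2-SVP//B3LYP-D3(BJ)/def2-SVP in the gas phase was 6.7 kcal/mol too low. The step as a whole amounts to a -2.0 kcal/mol reaction energy at ωB97X-D/def2-SVP//B3LYP-D3(BJ)/def2-SVP in the gas phase, in free energy (low modes after Grimme, 1 atm), between the minima at the two ends of the path.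

Now the geometry. The optimised reactant has Si9-C4 at 1.90 Å at the reactant end of the path, and the saddle point has Si9-C4 at 2.24 Å at the transition state. The forecast of 2.25 Å for Si9-C4 was 0.01 Å too long, which counts as a hit. On the oxygen side, the optimised structure has Si9-O6 at 1.91 Å. The forecast of 1.95 Å for Si9-O6 was 0.04 Å too long, which counts as a hit. The product then has Si9-O6 at 1.68 Å at the product end of the path. For the motion across the saddle point, of the stretching of the two forming and breaking bonds in the imaginary mode, Si9-C4 makes up 68%.

For the electronic side, charges are IAO charges and bond orders are Wiberg bond orders in the IAO basis, at B3LYP-D3(BJ)/def2-SVP. The two bonds at silicon show a bond order of 0.46 for Si9-O6 at the transition state and a bond order of 0.42 for Si9-C4. The carbon frame carries a bond order of 1.36 for C4-C2 and a bond order of 1.33 for C2-O6. Silicon carries a charge of 0.64 e on Si9 at the reactant end of the path and then a charge of 0.76 e on Si9 at the transition state. The oxygen carries a charge of -0.41 e on O6 at the reactant end of the path and then a charge of -0.51 e on O6 at the transition state.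

How far have the bonds come? Si9-O6 has made 57% of its change in bond order, and Si9-C4 has made 54% of its change in bond order. The two forming and breaking bonds have made 55% of their change in bond order on average. The blind forecast that the transition state would be central holds: this is a central transition state.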